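What happens when this silyl-substituted four-membered ring opens, and which of the two possible alkenes comes with the lower barrier?

Let's start with the drawing. The reactant is a four-membered ring that carries a ketone, a ring double bond, an oxazolyl group and a trimethylsilyl group. With labels it is `C[Si](C)(C)[C@H:8]1[C:5](=O)[CH:2]=[C:4]1c1ncco1`. C8 bears the trimethylsilyl group and one hydrogen, and it is joined to the carbonyl carbon C5. C4 bears the oxazolyl group and is joined to C8 on one side and C2 on the other. C2 bears one hydrogen and lies between C4 and C5, and the ring double bond is C2-C4.

Now the change itself. C5-C8 breaks. C5-C2 rises to a double bond, and C5 becomes the central carbon of a ketene. C4-C8 rises to a double bond, and C2-C4 drops to a single bond. The ring is gone, and an open chain stands in its place.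

Both paths change the same four bonds, so the fork lies in the arrangement about the new alkene. The Z-alkene path is `C[Si](C)(C)[C@H:8]1[C:5](=O)[CH:2]=[C:4]1c1ncco1>>C[Si](C)(C)/[CH:8]=[C:4](\c1ncco1)[CH:2]=[C:5]=O`. The E-alkene path is `C[Si](C)(C)[C@@H:8]1[C:5](=O)[CH:2]=[C:4]1c1ncco1>>C[Si](C)(C)/[CH:8]=[C:4](/c1ncco1)[CH:2]=[C:5]=O`, and its reactant is drawn with the opposite configuration at C8. The two drawn reactants are mirror images, and either enantiomer can take either path.

What should one expect from the structures alone? The forecaster reasoned that the paths would differ in the sense of rotation at C8 as the ring bond broke. It pictured the trimethylsilyl group turning inward toward the ketene arm on the way to the E-alkene and outward on the way to the Z-alkene. The forecaster argued that an empty orbital of the silyl group would accept density from the breaking bond on inward rotation. The forecaster reasoned that outward rotation would bring the trimethylsilyl group cis to the flat oxazolyl ring, and that this contact would be felt at the transition state. Inward rotation was thought to put the small hydrogen beside the oxazolyl ring and the silyl group beside the slender ketene. The forecaster expected that the E-alkene path would have the lower barrier, and that the margin would be a clear one.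

Energies are given in electronic energy at ωB97M-V/def2-TZVP//B3LYP-D3(BJ)/def2-SVP in the gas phase, unless something else is named, and a barrier is counted from the reactant at its lowest located minimum. On the order of the two barriers, the blind forecast that the E-alkene path would have the lower barrier holds: the barrier in electronic energy above the reactant at its lowest located minimum at ωB97M-V/def2-TZVP//B3LYP-D3(BJ)/def2-SVP in the gas phase on the Z-alkene path, 27.9 kcal/mol, is higher than that on the E-alkene path, 25.0 kcal/mol. The blind forecast of 3.0 kcal/mol for the gap by which the E-alkene path would lie below the other, both barriers taken in electronic energy above the reactant at its lowest located minimum at ωB97M-V/def2-TZVP//B3LYP-D3(BJ)/def2-SVP in the gas phase, came out 0.1 kcal/mol too large, which counts as a hit.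

Set side by side, the barrier in electronic energy above the reactant at its lowest located minimum at ωB97M-V/def2-TZVP//B3LYP-D3(BJ)/def2-SVP in the gas phase of the E-alkene path lies 2.9 kcal/mol below that of the Z-alkene path, and the E-alkene path is favoured over the Z-alkene path, of the paths computed.

How do reactant and product compare on each path? The reaction energy in electronic energy between the separate, relaxed molecules of the two sides at ωB97M-V/def2-TZVP//B3LYP-D3(BJ)/def2-SVP in the gas phase on the Z-alkene path, 0.4 kcal/mol, and that on the E-alkene path, 0.8 kcal/mol, are about the same.

Next come the saddle points themselves, and for these a convention is needed: bond orders are Wiberg bond orders in the IAO basis and charges are IAO charges, at B3LYP-D3(BJ)/def2-SVP. As for where each one stands along its path, the transition state is central in both paths. At the breaking bond and its two carbons, the two paths are about the same in the share of its change in bond order that C5-C8 has made, the charge on C5 and the charge on C8, all at the transition state.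

Finally, a second reading of the two barriers comes from the method behind the geometries: the barrier in electronic energy above the reactant at its lowest located minimum at B3LYP-D3(BJ)/def2-SVP in the gas phase on the Z-alkene path, 24.9 kcal/mol, is higher than that on the E-alkene path, 23.2 kcal/mol.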